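`[CH:7]#[N+:5][CH2-:2].CS[C:9](C)=[CH2:1]>>CS[C@@:9]1(C)[CH:7]=[N:5][CH2:2][CH2:1]1`

`[CH:7]#[N+:5][CH2-:2].C[C:9](C=O)=[CH2:1]>>C[C@@:9]1(C=O)[CH:7]=[N:5][CH2:2][CH2:1]1`

The two reactions shown share their class: either one, taken from left to right as drawn, is a 1,3-dipolar cycloaddition of a nitrile ylide to an alkene.

Both the methylthio member and the formyl member have on the left-hand side one nitrile ylide, in which N5 stands between the terminal carbon C7 and the methylene carbon C2. The alkene partner of each has its double bond between C9 and the terminal methylene carbon C1. On the right-hand side of each reaction stands a five-membered ring of C9, C7, N5, C2 and C1. Two bonds form, C7-C9 and C2-C1, and C9-C1 drops to a single bond. The carbon-nitrogen triple bond of the ylide is a carbon-nitrogen double bond in the ring, and the formal charges on N5 and C2 are gone. The one changed group is the substituent on C9: a methylthio group in the methylthio member, a formyl group in the formyl member. On the left-hand side it sits on the alkene carbon C9; on the right-hand side it sits on that same atom, a ring carbon bonded to C7 and C1.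

Neither the kind of energy nor the level changes: each number is an electronic reaction energy at B3LYP-D3(BJ)/def2-SVP; lower means further towards the negative; at 1.0 kcal/mol or less apart, two reaction energies are too close to call; both reaction energies are defined alike: the difference between the separate, relaxed molecules of the two sides, with the left-hand side subtracted; in the solvent model no structure is relaxed again: reactants and products stand as optimised in the gas phase.

The methylthio member's reaction energy in the gas phase amounts to -70.6 kcal/mol, the formyl member's to -64.5 kcal/mol: a difference of 6.1 kcal/mol, and the methylthio member lies lower.

The methylthio member has a reaction energy of -69.7 kcal/mol in a conductor-like polarizable continuum model of acetonitrile, the formyl member one of -63.8 kcal/mol, so that the methylthio member lies 5.9 kcal/mol lower.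

Run the formyl member's reaction forwards and the methylthio member's backwards, on paper: the energy of that exchange is the formyl member's reaction energy less the methylthio member's.

The shifts from the gas phase to the conductor-like model of acetonitrile are +0.9 kcal/mol (the methylthio member) and +0.7 kcal/mol (the formyl member): the difference goes from +6.1 kcal/mol to +5.9 kcal/mol, a change of 0.2 kcal/mol.

Within the class (328 counted pairs from 315 reactions), signs aside, the median is 0.5 kcal/mol for a reaction energy's shift and 0.4 kcal/mol for a difference's change, and 0.7 kcal/mol bounds the change in eight pairs out of ten; a lower member is named in the gas phase in 225 pairs; in the conductor-like model of acetonitrile that member stays lower in 216, gives way in none, and the call is too close in 9; this pair was itself counted for the class.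

In the case of one more pair from this class, the difference in the conductor-like model of acetonitrile can be put equal to the one in the gas phase, a rule that is off by 0.7 kcal/mol or less eight times out of ten; of the 225 ranked pairs the ranking survives in 216; for a single reaction energy the median shift is 0.5 kcal/mol: above a difference's 0.4 kcal/mol, yet under twice that; the accuracy of the continuum model is not what these counts test.

Carried over unchanged, this pair's difference would be off by 0.2 kcal/mol, within the 0.7 kcal/mol allowed; and the methylthio member keeps the lower reaction energy from the gas phase to the conductor-like model of acetonitrile.

How often such an estimate holds was counted on some computed cases of the class; for further cases it may hold less often.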